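In the reaction as drawn, `CN(C)[C@@H]1[C@@H](C=O)[C@@H:6]2[CH:5]=[N:1][C@H:9]1[N:8]=[N:3]2>>CN(C)[C@@H]1[C@@H](C=O)[CH:6]=[CH:5][N:1]=[CH:9]1.[N:3]#[N:8]`, the two bridgehead carbons C6 and C9 each bear one hydrogen and are joined by three bridges: the azo unit of N3 and N8, the imine unit of C5 and N1, and a saturated two-carbon bridge. The carbon of that saturated bridge next to C6 carries the aldehyde group, and the one next to C9 carries the dimethylamino group. Neither substituent stands on C6, C9, N3 or N8. Two bonds break, C6-N3 and N8-C9, and N3 and N8 leave as dinitrogen. C6-C5 rises to a double bond and C9-N1 rises to a double bond, while N1-C5 drops to a single bond. The ring that remains in `CN(C)[C@H]1C=NC=C[C@@H]1C=O` has six members.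

The step drawn here, read from left to right, is a retro-Diels-Alder loss of dinitrogen from the bridged adduct of an azine and an alkene or allene.

From these structures the forecaster expected the loss of dinitrogen to be facile. It reasoned that the carbon-nitrogen bonds beside the azo unit would be weak. It judged the aldehyde and dimethylamino groups to lie outside the pericyclic array and to have secondary effects. The forecaster reasoned that the new nitrogen triple bond and the extended conjugation would make the reaction energy strongly negative.

The level is ωB97M-V/def2-TZVP//B3LYP-D3(BJ)/def2-SVP in the gas phase, the energies are given in electronic energy and a barrier is counted from the reactant at its lowest located minimum, unless something else is named. For the saddle point of this step, the calculation has a barrier that comes to 9.9 kcal/mol in electronic energy above the reactant at its lowest located minimum at ωB97M-V/def2-TZVP//B3LYP-D3(BJ)/def2-SVP in the gas phase. Concerning the barrier, the blind forecast of 20.0 kcal/mol for the barrier in electronic energy above the reactant at its lowest located minimum at ωB97M-V/def2-TZVP//B3LYP-D3(BJ)/def2-SVP in the gas phase came out 10.1 kcal/mol too high.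

A second starting point is the minimum that the path itself reaches on the reactant side. From there the climb is a barrier that comes to 9.8 kcal/mol in electronic energy above the minimum at the reactant end of the path at ωB97M-V/def2-TZVP//B3LYP-D3(BJ)/def2-SVP in the gas phase.

The same geometries can then be taken through other levels. With the saddle point and the minima on both sides kept as optimised at B3LYP-D3(BJ)/def2-SVP, the barrier in electronic energy above the reactant at its lowest located minimum in the gas phase comes to 7.0 kcal/mol at B3LYP-D3(BJ)/def2-SVP, 6.7 kcal/mol at B3LYP/6-31G(d), 5.6 kcal/mol at B3LYP-D3(BJ)/def2-TZVP, 9.5 kcal/mol at PBE0-D3(BJ)/def2-TZVP and 9.9 kcal/mol at ωB97M-V/def2-TZVP. Each comparison starts from the level of the geometries. In electronic energy in the gas phase, the change from B3LYP-D3(BJ)/def2-SVP to B3LYP/6-31G(d)//B3LYP-D3(BJ)/def2-SVP moves the barrier, counted from the reactant at its lowest located minimum, by 0.3 kcal/mol: the two values count as about the same. With the functional kept, in electronic energy in the gas phase, the change from B3LYP-D3(BJ)/def2-SVP to B3LYP-D3(BJ)/def2-TZVP//B3LYP-D3(BJ)/def2-SVP lowers the barrier, counted from the reactant at its lowest located minimum, by 1.4 kcal/mol. With another functional, in electronic energy in the gas phase, the change from B3LYP-D3(BJ)/def2-SVP to PBE0-D3(BJ)/def2-TZVP//B3LYP-D3(BJ)/def2-SVP raises the barrier, counted from the reactant at its lowest located minimum, by 2.5 kcal/mol.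

The path ends with a reaction energy that comes to -35.9 kcal/mol in electronic energy between the minima at the two ends of the path at ωB97M-V/def2-TZVP//B3LYP-D3(BJ)/def2-SVP in the gas phase. The level of the geometries has a reaction energy that comes to -33.3 kcal/mol in electronic energy between the minima at the two ends of the path at B3LYP-D3(BJ)/def2-SVP in the gas phase. Separation of the products brings a reaction energy that comes to -34.1 kcal/mol in electronic energy between the separate, relaxed molecules of the two sides at ωB97M-V/def2-TZVP//B3LYP-D3(BJ)/def2-SVP in the gas phase. The blind forecast of -45.0 kcal/mol for the reaction energy in electronic energy between the separate, relaxed molecules of the two sides at ωB97M-V/def2-TZVP//B3LYP-D3(BJ)/def2-SVP in the gas phase came out 10.9 kcal/mol too low.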